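`C[C:5]1=[C:11](F)[CH2:9][CH:7]=[CH:2][CH2:4]1`

Start with the bonds H9-H4, H9-C9 and C4-H4, the ones to be made and broken in this step: `C[C:5]1=[C:11](F)[CH2:9][CH:7]=[CH:2][CH2:4]1>>C[c:5]1[c:11](F)[cH:9][cH:7][cH:2][cH:4]1.[H][H]`. As drawn, from left to right, this step is a loss of dihydrogen from a cyclohexa-1,4-diene to an arene. Which bond is new on the right? H9-H4 forms, between two hydrogens that sit on separate carbons on the left. Which bonds are gone? H9-C9 breaks and C4-H4 breaks. What do you have on the left? You have one molecule, `C[C:5]1=[C:11](F)[CH2:9][CH:7]=[CH:2][CH2:4]1`, a six-membered ring whose drawn double bonds are C11-C5 and C2-C7. What sits at the reacting atoms? C9 and C4 are the ring's two methylene carbons; C9 is bonded to C11, which carries the fluorine, and C4 is bonded to C5, which carries the methyl group. And on the right? You have two molecules: the arene `C[c:5]1[cH:4][cH:2][cH:7][cH:9][c:11]1F`, with one hydrogen left on each of C9 and C4, and dihydrogen, `[H][H]`, made of H9 and H4. In that arene, C9-C11, C9-C7, C5-C4 and C4-C2 each gain double-bond character, and C11-C5 and C2-C7 are drawn as aromatic ring bonds. The two reaction energies told here are taken between the separate, relaxed molecules of the two sides, as the product side's energy less the reactant side's; energies, geometries and harmonic frequencies alike come from B3LYP-D3(BJ)/def2-SVP, gas phase; the class is one in which one molecule becomes two; each species counts as an ideal gas at 1 atm, 298.15 K. This step's reaction energy is 0.1 kcal/mol in electronic energy and -14.1 kcal/mol in free energy: a correction of -14.2 kcal/mol. -8.4 kcal/mol is the entropy term by itself: splitting one molecule into two trades vibration for translation and rotation; the remaining -5.8 kcal/mol of the correction comes from zero-point energy and thermal enthalpy. For the 8,144 computed steps of whatever class in which one molecule becomes two, the largest with 24 non-hydrogen atoms, the corrections have their median at -15.1 kcal/mol; -17.1 kcal/mol to -13.3 kcal/mol holds four in five; for a similar step of a class not counted here: take 15.1 kcal/mol off its electronic reaction energy; margin 2.0 kcal/mol. That margin comes from the steps counted, most of which lose a small molecule, and does not hold for every class: many steps that split a molecule take off about 18 kcal/mol. Among 117 counted steps of this class the median correction is -13.8 kcal/mol; -15.3 kcal/mol to -13.3 kcal/mol holds four in five; the step told here stands inside that range. To estimate the reaction energy in free energy of a further step of this class, take 13.8 kcal/mol off its electronic reaction energy and allow 1.5 kcal/mol, that range's farthest reach from its median; the two margins come from how far the corrections scatter; the error of the level itself is in neither. On this step the coarser rule gives -15.0 kcal/mol against -14.1 kcal/mol computed: 0.9 kcal/mol apart, inside the coarser rule's margin of 2.0 kcal/mol. The class's rule, worked likewise: 0.1 kcal/mol less 13.8 kcal/mol gives -13.7 kcal/mol, 0.4 kcal/mol from the computed -14.1 kcal/mol, inside the class's margin of 1.5 kcal/mol; the nearer estimate is the class's.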